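The bonds to track in `C[C@:8]1(c2ccccc2)[CH:6]=[CH:4][CH2:9][S:1]1(=O)=O>>C/[C:8](c1ccccc1)=[CH:6]\[CH:4]=[CH2:9].O=[S:1]=O` are C8-S1, C9-S1, C8-C6, C4-C9 and C6-C4. Left side: a five-membered ring of S1, C8, C6, C4 and C9. S1 carries two oxygens, each drawn with a double bond, and sits between C8 and C9. C8 is the substituted end of the ring: it bears a methyl group and a phenyl group and is a stereocentre as drawn. C9 is a plain methylene. C6 and C4 each carry one hydrogen, and the one double bond of the ring lies between them.

Now the right side. S1 stands apart from the carbons, with its two oxygens, as `O=[S:1]=O`. That takes two bonds breaking: C8-S1 and C9-S1. Note for later: no atom picks up a new partner here. The carbons stay one chain, running C8, C6, C4, C9, and the double bonds shift along it: C8-C6 rises to a double bond, C4-C9 rises to a double bond, and C6-C4 drops to a single bond. So the ring double bond of the left side has become the middle single bond of the diene `[CH2:9]=[CH:4]/[CH:6]=[C:8](\C)c1ccccc1`. C9 ends as the terminal methylene of that diene. C8 is an alkene carbon on the right side, with no stereocentre left. As drawn, the methyl group on C8 lies on the same side of the C8-C6 double bond as C4, and the phenyl group lies on the other side. The methyl and phenyl groups themselves stay untouched. One molecule on the left, two on the right.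

How high is the saddle point for this ring opening?

Energies are electronic, at B3LYP-D3(BJ)/def2-SVP; the barrier is counted from the minimum at the reactant end of the path; each number in a solvent rests on single points at the gas-phase geometries and is set against the gas phase; 0.5 kcal/mol or less counts as about the same. Extrusion of sulfur dioxide from the ring has, in the calculation, a barrier of 17.6 kcal/mol in the gas phase. For acetonitrile, the conductor-like model raises the barrier by 1.2 kcal/mol; SMD raises it by 1.1 kcal/mol. For toluene, the conductor-like model raises the barrier by 0.7 kcal/mol; SMD raises it by 0.4 kcal/mol: the second counts as about the same as in the gas phase. Between the two solvents in the conductor-like model the barrier differs by 0.5 kcal/mol, which counts as about the same. Charges are IAO charges. The labelled atoms are S1, C8, C6, C4 and C9, the atoms of the ring as drawn: C8-S1 and C9-S1 break, C8-C6 and C4-C9 each rise to a double bond, and C6-C4 drops to a single bond. Signs aside, the labelled atoms bear 0.60 e less charge at the transition state than at the reactant end of the path. Of every 100 steps computed alike whose labelled atoms bear over 0.10 e less charge, signs aside, at the transition state, acetonitrile in the conductor-like model lowers the barrier in 31, leaves it about the same in 36 and raises it in 33: this step is one of the 33 with the higher barrier; in SMD acetonitrile raises this step's barrier. On the same geometries the more reliable ωB97M-V/def2-TZVP gives this step a gas-phase barrier of 32.1 kcal/mol.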